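What happens to the bonds when methanol hands two hydrogens to this imine, and what barrier does that step carry in two kinds of calculation?

Start with the groups at the reacting atoms in `[CH3:1][OH:4].Cc1ccc(/[CH:3]=[N:7]/C)cc1>>[CH2:1]=[O:4].Cc1ccc([CH2:3][NH:7]C)cc1`. C1 is the carbon of methanol, `[CH3:1][OH:4]`: it bears three hydrogens, one of them H1, and the oxygen O4, which bears H4. The imine, `C/[N:7]=[CH:3]/c1ccc(C)cc1`, has its double bond between C3 and N7. N7 bears a methyl group. C3 bears one hydrogen and a benzene ring, and a second methyl group stands on that ring, para to C3.

As drawn, from left to right, this step is an uncatalysed transfer of two hydrogens from an alcohol to an imine.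

Six named atoms take part, four heavy atoms and two hydrogens, and each hydrogen passes from one molecule to the other. H1 goes from carbon to carbon: H1-C1 breaks and H1-C3 forms. H4 goes from oxygen to nitrogen: O4-H4 breaks and H4-N7 forms. Between the heavy atoms of each molecule, the bond order changes as well. C1-O4 rises to a double bond, and C3-N7 drops to a single bond. The two methyl groups and the benzene ring carry no bond that changes, and C1 and C3 never become bonded to each other: the molecules exchange hydrogens and part again. New on the right are formaldehyde, `[CH2:1]=[O:4]`, with two hydrogens left on C1, and a secondary amine, `C[NH:7][CH2:3]c1ccc(C)cc1`, in which C3 now bears two hydrogens beside the ring and N7 bears the former H4 beside its methyl group.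

Geometries from B3LYP-D3(BJ)/def2-SVP; on them electronic energies in the gas phase, barriers from the separated molecules. This step's barrier reads 31.5 kcal/mol at M06-2X/def2-TZVP and 31.2 kcal/mol at ωB97M-V/def2-TZVP, a move by -0.3 kcal/mol. Among the 62 steps of its class computed alike the median move is -0.2 kcal/mol; between -0.7 kcal/mol and +0.1 kcal/mol lie eight of ten: this step lies inside that span. Between M06-2X/def2-TZVP and ωB97M-V/def2-TZVP the class's median move is small, -0.2 kcal/mol: on a next step of this class computed alike it is the allowance that counts: 0.5 kcal/mol around the barrier at M06-2X/def2-TZVP with the median added, as in eight of ten or more of these steps. This step's own sum, 31.3 kcal/mol, misses its barrier at ωB97M-V/def2-TZVP by 0.1 kcal/mol: within the allowance; taken as it is, the barrier at M06-2X/def2-TZVP misses that at ωB97M-V/def2-TZVP by 0.3 kcal/mol; this step is one of the 62 steps counted.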